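`Clc1ccc([CH:6]=[N+:5]=[N-:8])cc1.c1cc(C[C:9]#[CH:3])co1`

On one side of every member stands the diazo compound `Clc1ccc([CH:6]=[N+:5]=[N-:8])cc1`, whose carbon C6 carries a hydrogen and a chlorophenyl ring and is joined through N5 to the terminal nitrogen N8. On the other side stands a terminal alkyne: C3 bears a hydrogen, and C9 bears a methylene group. For the 3-furyl member the whole change is drawn as `Clc1ccc([CH:6]=[N+:5]=[N-:8])cc1.c1cc(C[C:9]#[CH:3])co1>>Clc1ccc([C@H:6]2[N:5]=[N:8][CH:3]=[C:9]2Cc2ccoc2)cc1`. C6-C9 and N8-C3 form, two new bonds that close a ring of five atoms through C6, N5, N8, C3 and C9 at the transition state. C6-N5 drops to a single bond, and C3-C9 drops to a double bond. The drawn product keeps a nitrogen-nitrogen double bond and a carbon-carbon double bond in its ring.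

The diazo compound is the same in all four members, and what varies is the group on the methylene carbon next to C9. The alkynes are `C#CCc1ccoc1`, `C#CCOC(=O)OC`, `C#CCc1ncco1` and `C#CCCOC`, bearing the 3-furyl, methoxycarbonyloxy, oxazol-2-yl and methoxymethyl groups in that order. Two of these groups are five-membered rings bound through a ring carbon: the 3-furyl group, with one oxygen in its ring, and the oxazol-2-yl group, with an oxygen and a nitrogen in its ring and its link at the carbon between them. The other two are open chains that carry oxygen. In the methoxycarbonyloxy member an oxygen stands directly on the methylene carbon and bears a carbonyl group. In the methoxymethyl member a second methylene carbon comes between the first one and an ether oxygen.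

From these structures the forecaster reasoned that the diazo compound would be the electron-rich partner. It expected that a better acceptor among the alkynes should give a lower barrier. The oxygen of the methoxycarbonyloxy member should pull density out of the triple bond and give the lowest barrier. The oxazol-2-yl ring was expected to withdraw through the methylene, though less sharply. The 3-furyl ring should donate slightly and leave its alkyne close to a plain alkyl alkyne. The forecaster thought that the ether oxygen of the methoxymethyl member would pull weakly across two methylenes, and it expected that this alkyne would be the poorest acceptor with the highest barrier.

The level is ωB97M-V/def2-TZVP//B3LYP-D3(BJ)/def2-SVP in the gas phase, the energies are given in electronic energy and a barrier is counted from the separated molecules, unless something else is named. On the height of the four barriers, the blind forecast that the barriers would rise in the order the methoxycarbonyloxy member, the oxazol-2-yl member, the 3-furyl member and the methoxymethyl member holds as far as the calculation tells them apart: in rising order of the barrier in electronic energy above the separated molecules at ωB97M-V/def2-TZVP//B3LYP-D3(BJ)/def2-SVP in the gas phase: the oxazol-2-yl member, 13.2 kcal/mol, and the methoxycarbonyloxy member, 13.5 kcal/mol, about the same; the 3-furyl member, 15.6 kcal/mol, and the methoxymethyl member, 16.0 kcal/mol, about the same. The four members span a range of 2.8 kcal/mol between the lowest and the highest value of the barrier in electronic energy above the separated molecules at ωB97M-V/def2-TZVP//B3LYP-D3(BJ)/def2-SVP in the gas phase in the series. Beside it stands a range of 3.6 kcal/mol between the lowest and the highest value of the barrier in electronic energy above the separated molecules at B3LYP-D3(BJ)/def2-SVP in the gas phase in the series.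

Next comes the energy of the whole step: in rising order of the reaction energy in electronic energy between the separate, relaxed molecules of the two sides at ωB97M-V/def2-TZVP//B3LYP-D3(BJ)/def2-SVP in the gas phase: the methoxycarbonyloxy member, -56.9 kcal/mol, and the oxazol-2-yl member, -56.0 kcal/mol, about the same; the 3-furyl member, -54.8 kcal/mol, and the methoxymethyl member, -54.6 kcal/mol, about the same. Does the reaction energy go along with the barrier here?

Among the four members, in every pair that differs in both, the lower barrier in electronic energy above the separated molecules at ωB97M-V/def2-TZVP//B3LYP-D3(BJ)/def2-SVP in the gas phase goes with the lower reaction energy between the separate, relaxed molecules of the two sides.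

Attention now moves to the two forming bonds at the saddle point. Bond orders are Wiberg bond orders in the IAO basis and charges are IAO charges, at B3LYP-D3(BJ)/def2-SVP. The optimised structures have 2.27 Å for C6-C9 and 2.23 Å for N8-C3 at the transition state of the 3-furyl member and 2.27 Å for C6-C9 and 2.25 Å for N8-C3 at the transition state of the methoxycarbonyloxy member. Next come 2.26 Å for C6-C9 and 2.25 Å for N8-C3 at the transition state of the oxazol-2-yl member and 2.27 Å for C6-C9 and 2.22 Å for N8-C3 at the transition state of the methoxymethyl member. The transition state is early in all four members. At the transition state of the 3-furyl member, C6-C9 and N8-C3 are about equally far along, and C6-C9 and N8-C3 are about equally far along at the transition state of the methoxymethyl member.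

How is charge placed on the alkyne terminus C3 across the members? The saddle points carry -0.25 e on C3 at the transition state of the 3-furyl member and -0.22 e on C3 at the transition state of the methoxycarbonyloxy member. The remaining two carry -0.24 e on C3 at the transition state of the oxazol-2-yl member and -0.25 e on C3 at the transition state of the methoxymethyl member.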